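`C[N-:3][N+:7]#[C:5]C(F)(F)F.COB(OC)[CH:9]=[CH2:4]`

What happens to the barrier of this cycloaddition when the group on C9 is dimethoxyboryl in place of tert-butyl?

Let us start with the drawings. The dipole is `C[N-:3][N+:7]#[C:5]C(F)(F)F`: a methyl group sits on N3, a trifluoromethyl group sits on C5, and N7 stands between them. The two alkenes are `COB(OC)[CH:9]=[CH2:4]` and `CC(C)(C)[CH:9]=[CH2:4]`. In both, C4 is the methylene end and C9 carries the group that varies. For the dimethoxyboryl member the step is drawn as `C[N-:3][N+:7]#[C:5]C(F)(F)F.COB(OC)[CH:9]=[CH2:4]>>COB(OC)[C@@H:9]1[N:3](C)[N:7]=[C:5](C(F)(F)F)[CH2:4]1`. Two bonds form, C5-C4 and N3-C9, the C4-C9 double bond drops to a single bond, and the C5-N7 triple bond drops to a double bond. The product holds a five-membered ring. The varied group therefore stands directly on an atom that gains a bond, and the same dipole meets both alkenes.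

What could one say before any calculation? The forecaster reasoned that the trifluoromethyl group would pull down both frontier orbitals of the dipole. It reasoned, mistakenly, that such a dipole would react most easily with an alkene whose empty orbital lay low; lowering a dipole's orbitals in fact favours an alkene whose filled orbital lies high. The vacant orbital on boron should conjugate with the double bond and should bring that empty orbital down. The forecaster expected no such orbital from the tert-butyl group. It pictured that group as a three-dimensional obstacle on the very carbon that would have to approach N3 and its methyl group. The forecaster concluded that the dimethoxyboryl alkene would have the lower barrier, and that the gap would combine an electronic part with a penalty from the shape of the tert-butyl group.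

Here the level is ωB97M-V/def2-TZVP//B3LYP-D3(BJ)/def2-SVP in the gas phase, energies are told in electronic energy and a barrier is measured from the separated molecules, save where something else is named. The blind forecast that the dimethoxyboryl member would have the lower barrier holds: the barrier in electronic energy above the separated molecules at ωB97M-V/def2-TZVP//B3LYP-D3(BJ)/def2-SVP in the gas phase for the tert-butyl member, 5.9 kcal/mol, is higher than that for the dimethoxyboryl member, 1.9 kcal/mol. As to the size of the gap, the blind forecast of 4.0 kcal/mol for the gap by which the dimethoxyboryl member would lie below the other, both barriers taken in electronic energy above the separated molecules at ωB97M-V/def2-TZVP//B3LYP-D3(BJ)/def2-SVP in the gas phase, came out exactly right, which counts as a hit. In the calculation, the barrier in electronic energy above the separated molecules at ωB97M-V/def2-TZVP//B3LYP-D3(BJ)/def2-SVP in the gas phase of the dimethoxyboryl member lies 4.0 kcal/mol below that of the tert-butyl member.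

Now let us look inside the two transition states, where the bond orders are of Wiberg's kind, in the IAO basis and the charges are IAO charges, at B3LYP-D3(BJ)/def2-SVP. The transition state is early in both members. The two members are about the same in the share of its change in bond order that C5-C4 has made, the share of its change in bond order that N3-C9 has made and the charge on C5, all at the transition state. At the product end of the step, the reaction energy in electronic energy between the separate, relaxed molecules of the two sides at ωB97M-V/def2-TZVP//B3LYP-D3(BJ)/def2-SVP in the gas phase for the dimethoxyboryl member, -73.3 kcal/mol, is higher than that for the tert-butyl member, -74.9 kcal/mol.

The charges on the reacting atoms come next. Take the atom that carries the varied group: the charge on C9 at the transition state of the dimethoxyboryl member, -0.27 e, is more negative than that at the transition state of the tert-butyl member, -0.10 e. On the methylene end of the alkene, the charge on C4 at the transition state of the dimethoxyboryl member, -0.26 e, is more positive than that at the transition state of the tert-butyl member, -0.30 e. At the dipole's nitrogen that meets C9, the charge on N3 at the transition state of the tert-butyl member, -0.20 e, is more negative than that at the transition state of the dimethoxyboryl member, -0.14 e.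

Does the charge on N3 at the transition state go along with the barrier here?

In this pair the lower barrier in electronic energy above the separated molecules at ωB97M-V/def2-TZVP//B3LYP-D3(BJ)/def2-SVP in the gas phase goes with the less negative charge on N3 at the transition state.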